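Start with the structures: `c1(OC)ccc(c([c:1]1)OC[CH:5]=[CH2:6])CNc1ccc(C2CCCCC2)cc1>>c1(C2CCCCC2)ccc(NCc2ccc(OC)[c:1]3[CH2:6][CH:5]COc32)cc1`. What sits around the reacting atoms? C1 is a ring carbon carrying the radical, flanked by the carbon bearing the methoxy group and the carbon bearing the allyloxy group. The aminomethyl side chain stands on the ring carbon next to the allyloxy carbon. From the ether oxygen you go to a methylene, then to C5, then to the methylene end C6. Which bonds change? C6-C1 forms and C6-C5 falls to a single bond, and the radical now sits on C5.

The change drawn is an attack of an aryl radical on an allyl group that closes a six-membered ring.

What would you expect from the drawing alone? An aryl radical should be very reactive, with its unpaired electron in a high-energy sigma orbital. The forecaster reasoned that trading the weak alkene pi bond for a strong carbon-carbon bond would release much energy. It concluded that the transition state should be early, with a long forming bond. The forecaster thought the tether would add a penalty, since the three-atom link would have to fold for C6 to reach the radical orbital. It concluded that the barrier would sit above that of an intermolecular addition.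

How far apart are the two carbons at the transition state? The optimised structure shows C6-C1 measuring 2.32 Å at the transition state, beside C6-C5 measuring 1.34 Å at the saddle. The forecast of 2.30 Å for C6-C1 is 0.02 Å shorter than the calculated value. For comparison, the alkene shows C6-C5 of length 1.32 Å at the path's reactant end. The closed ring has C6-C1 of length 1.51 Å at the path's product end, beside C6-C5 at 1.48 Å at the path's end.

Now, how high is the climb? The zero is the minimum on the reactant side, in gas-phase electronic energy. Both geometries and energies were produced by a neural network potential, OrbMol v2. The calculation gives a barrier that comes to 7.8 kcal/mol. The blind forecast of 7.5 kcal/mol for the barrier lies 0.3 kcal/mol under the calculated value. And where does the step finish? The closure has a reaction energy that comes to -41.2 kcal/mol from one end of the path to the other. The path started from a single initial conformer. The potential stands in for ωB97M-V/def2-TZVPD.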